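`N#CC[S@:3](=[O:6])[S:2][CH:1]1CCCC1`

A: S3 carries O6 and a cyanomethyl group, and its remaining bond goes to S2. S2 sits on C1, a ring carbon that also bears H1.

B: Draw the step for me.

A: It is `N#CC[S@:3](=[O:6])[S:2][CH:1]1CCCC1>>N#CC[S:3][OH:6].C1CC[C:1](=[S:2])C1`.

B: What class of step is that?

A: As drawn, from left to right, this step is a syn elimination of a thiosulfinate over five centres, giving a thiocarbonyl compound and a sulfenic acid.

B: Which bonds are involved?

A: The H1-O6 bond forms, while the H1-C1 and S2-S3 bonds break. C1-S2 rises to a double bond, and S3-O6 drops to a single bond. At the transition state the reacting atoms form a ring of five atoms.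

B: What would one expect from the structures alone?

A: The forecaster expected the long, weak S2-S3 bond to lower the barrier somewhat. It reasoned that the cyanomethyl group would make O6 a weaker base. It also expected proton transfer from a secondary ring carbon with no activating neighbour to be less than easy.

B: And the energy of the whole step?

A: The forecaster reasoned that a strong H1-O6 bond and a weak carbon-sulfur pi bond would replace a strong H1-C1 bond and a weak S2-S3 bond. It expected poor thiocarbonyl pi bonding and an unstabilized sulfenic acid to leave the step endothermic.

B: How high is the saddle point, then?

A: The setting, unless another is named: electronic energy, ωB97M-V/def2-TZVP//B3LYP-D3(BJ)/def2-SVP, the gas phase, with a barrier measured from the reactant at its lowest located minimum. The calculation gives a barrier of 28.5 kcal/mol in electronic energy above the reactant at its lowest located minimum at ωB97M-V/def2-TZVP//B3LYP-D3(BJ)/def2-SVP in the gas phase. The blind forecast of 30.0 kcal/mol for the barrier in electronic energy above the reactant at its lowest located minimum at ωB97M-V/def2-TZVP//B3LYP-D3(BJ)/def2-SVP in the gas phase proved 1.5 kcal/mol too high, which counts as a hit.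

B: Now add the nuclear motion.

A: The first correction brings a barrier of 24.9 kcal/mol in electronic energy with zero-point energy above the reactant at its lowest located minimum at ωB97M-V/def2-TZVP//B3LYP-D3(BJ)/def2-SVP in the gas phase. Next comes a barrier of 24.5 kcal/mol in enthalpy above the reactant at its lowest located minimum at ωB97M-V/def2-TZVP//B3LYP-D3(BJ)/def2-SVP in the gas phase.

B: What about free energy?

A: The free energy of activation is the gap in free energy between the saddle point and the reactant, the quantity that enters a rate expression. The computed values begin with a barrier of 26.0 kcal/mol in free energy (harmonic, 1 atm) above the reactant at its lowest located minimum at ωB97M-V/def2-TZVP//B3LYP-D3(BJ)/def2-SVP in the gas phase and a barrier of 26.0 kcal/mol in free energy (harmonic, 1 M) above the reactant at its lowest located minimum at ωB97M-V/def2-TZVP//B3LYP-D3(BJ)/def2-SVP in the gas phase. The other treatment of the low modes yields a barrier of 25.4 kcal/mol in free energy (low modes after Grimme, 1 atm) above the reactant at its lowest located minimum at ωB97M-V/def2-TZVP//B3LYP-D3(BJ)/def2-SVP in the gas phase and a barrier of 25.4 kcal/mol in free energy (low modes after Grimme, 1 M) above the reactant at its lowest located minimum at ωB97M-V/def2-TZVP//B3LYP-D3(BJ)/def2-SVP in the gas phase.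

B: Suppose we keep the geometries and change the method.

A: Keeping the structures of the saddle point and of the minima on both sides as B3LYP-D3(BJ)/def2-SVP gave them, the barrier in electronic energy above the reactant at its lowest located minimum in the gas phase is 16.1 kcal/mol at B3LYP-D3(BJ)/def2-SVP, 24.7 kcal/mol at B3LYP-D3(BJ)/def2-TZVP, 21.4 kcal/mol at M06-2X/6-31G(d), 28.7 kcal/mol at ωB97X-D/def2-TZVP and 28.5 kcal/mol at ωB97M-V/def2-TZVP.

B: How far does each method stand from the geometry's own level?

A: Start with the same functional: going from B3LYP-D3(BJ)/def2-SVP to B3LYP-D3(BJ)/def2-TZVP//B3LYP-D3(BJ)/def2-SVP, in electronic energy in the gas phase, raises the barrier, counted from the reactant at its lowest located minimum, by 8.6 kcal/mol. Then, going from B3LYP-D3(BJ)/def2-SVP to M06-2X/6-31G(d)//B3LYP-D3(BJ)/def2-SVP, in electronic energy in the gas phase, raises the barrier, counted from the reactant at its lowest located minimum, by 5.3 kcal/mol. Finally, going from B3LYP-D3(BJ)/def2-SVP to ωB97X-D/def2-TZVP//B3LYP-D3(BJ)/def2-SVP, in electronic energy in the gas phase, raises the barrier, counted from the reactant at its lowest located minimum, by 12.6 kcal/mol.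

B: And a continuum solvent?

A: Take acetonitrile first: going from the gas phase to a conductor-like polarizable continuum model of acetonitrile at B3LYP-D3(BJ)/def2-SVP, in electronic energy, moves the barrier, counted from the reactant at its lowest located minimum, by 0.6 kcal/mol: the two values count as about the same. Its second model follows: going from the gas phase to the SMD (solvation model based on density) continuum model of acetonitrile at B3LYP-D3(BJ)/def2-SVP, in electronic energy, moves the barrier, counted from the reactant at its lowest located minimum, by 0.0 kcal/mol: the two values count as about the same. Toluene comes next: going from the gas phase to a conductor-like polarizable continuum model of toluene at B3LYP-D3(BJ)/def2-SVP, in electronic energy, moves the barrier, counted from the reactant at its lowest located minimum, by 0.3 kcal/mol: the two values count as about the same. Its second model completes the set: going from the gas phase to the SMD (solvation model based on density) continuum model of toluene at B3LYP-D3(BJ)/def2-SVP, in electronic energy, moves the barrier, counted from the reactant at its lowest located minimum, by 0.1 kcal/mol: the two values count as about the same.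

B: Where does the step lead?

A: The step has a reaction energy of 0.9 kcal/mol in electronic energy between the minima at the two ends of the path at ωB97M-V/def2-TZVP//B3LYP-D3(BJ)/def2-SVP in the gas phase. The path shows a reaction energy of -8.4 kcal/mol in electronic energy between the minima at the two ends of the path at B3LYP-D3(BJ)/def2-SVP in the gas phase. The calculation adds a reaction energy of 12.2 kcal/mol in electronic energy between the separate, relaxed molecules of the two sides at ωB97M-V/def2-TZVP//B3LYP-D3(BJ)/def2-SVP in the gas phase. The blind forecast of 12.0 kcal/mol for the reaction energy in electronic energy between the separate, relaxed molecules of the two sides at ωB97M-V/def2-TZVP//B3LYP-D3(BJ)/def2-SVP in the gas phase proved 0.2 kcal/mol too low, which counts as a hit.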